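The question is in which two ways `C=[N+](C)[N-]C(=O)C(F)(F)F` and `C#CC(OC)OC` can combine, and what the calculation gives for each way.

Start with the atoms as labelled in `C[N+:7](=[CH2:4])[N-:8]C(=O)C(F)(F)F`. The methylene end C4 sits on N7, which also bears a methyl group and the formal positive charge. The other end of this unit is N8, which bears the formal negative charge and the trifluoroacetyl group. In `COC(OC)[C:6]#[CH:3]` the triple bond joins C3, which carries a hydrogen, to C6, which carries the dimethyl acetal group.

Each end of the first molecule must therefore bond to one end of the triple bond, and there are two ways to pair them. The substituted carbon at carbon path is drawn as `C[N+:7](=[CH2:4])[N-:8]C(=O)C(F)(F)F.COC(OC)[C:6]#[CH:3]>>COC(OC)[C:6]1=[CH:3][N:8](C(=O)C(F)(F)F)[N:7](C)[CH2:4]1`, and on it C4-C6 and N8-C3 form. The substituted carbon at nitrogen path is drawn as `C[N+:7](=[CH2:4])[N-:8]C(=O)C(F)(F)F.COC(OC)[C:6]#[CH:3]>>COC(OC)[C:6]1=[CH:3][CH2:4][N:7](C)[N:8]1C(=O)C(F)(F)F`, and on it C4-C3 and N8-C6 form. The products are `COC(OC)[C:6]1=[CH:3][N:8](C(=O)C(F)(F)F)[N:7](C)[CH2:4]1` and `COC(OC)[C:6]1=[CH:3][CH2:4][N:7](C)[N:8]1C(=O)C(F)(F)F`, and each holds a five-membered ring. In both, C4-N7 drops to a single bond and the triple bond between C3 and C6 drops to a double bond.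

From the structures alone, the forecaster reasoned that the trifluoroacetyl group would pull electron density out of the molecule bearing it. The forecaster reasoned that this molecule would then react through a low-lying empty orbital concentrated on C4. The forecaster assumed that the other partner would react through its filled orbital, with the larger coefficient on C3. Matching those coefficients should favour C4-C3 as the bond that forms first. Placing the acetal carbon beside the acylated nitrogen should work against this path, but the forecaster judged that the orbital match would weigh more. The forecaster expected that the substituted carbon at nitrogen path would have the lower barrier.

Throughout, energies are given in electronic energy at ωB97M-V/def2-TZVP//B3LYP-D3(BJ)/def2-SVP in the gas phase and a barrier is counted from the separated molecules, unless something else is named. On the two barriers, the blind forecast that the substituted carbon at nitrogen path would have the lower barrier does not hold: the barrier in electronic energy above the separated molecules at ωB97M-V/def2-TZVP//B3LYP-D3(BJ)/def2-SVP in the gas phase on the substituted carbon at carbon path, 9.3 kcal/mol, and that on the substituted carbon at nitrogen path, 10.1 kcal/mol, are about the same. As a gap, the barrier in electronic energy above the separated molecules at ωB97M-V/def2-TZVP//B3LYP-D3(BJ)/def2-SVP in the gas phase of the substituted carbon at nitrogen path and that of the substituted carbon at carbon path lie 0.8 kcal/mol apart, which counts as about the same. On the verdict between the two, the substituted carbon at carbon path and the substituted carbon at nitrogen path lie too close to name a winner.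

The next matter is the two transition states, where the new bonds can be followed. For this, the bond orders are of Wiberg's kind, in the IAO basis, at B3LYP-D3(BJ)/def2-SVP. Take the substituted carbon at carbon path: C4-C6 has covered 30% of the way to its product bond order at the transition state of the substituted carbon at carbon path, and N8-C3 has covered 22% of the way to its product bond order. Turning to the substituted carbon at nitrogen path, C4-C3 has covered 39% of the way to its product bond order at the transition state of the substituted carbon at nitrogen path, and N8-C6 has covered 17% of the way to its product bond order. Within this pair of bonds, at the transition state of the substituted carbon at nitrogen path, N8-C6 is less advanced than C4-C3.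

Now the two saddle points can be set side by side. On how evenly the bonds form, the synchronicity at the transition state of the substituted carbon at nitrogen path, 0.62, is smaller than that at the transition state of the substituted carbon at carbon path, 0.85. On their mean progress, the mean share of their change in bond order that the two forming bonds have made at the transition state of the substituted carbon at carbon path, 26%, and that at the transition state of the substituted carbon at nitrogen path, 28%, are about the same. As for the position along the path, the transition state is early in both paths.

The two products are isomers, and the reaction energy in electronic energy between the separate, relaxed molecules of the two sides at ωB97M-V/def2-TZVP//B3LYP-D3(BJ)/def2-SVP in the gas phase on the substituted carbon at carbon path, -61.6 kcal/mol, and that on the substituted carbon at nitrogen path, -61.6 kcal/mol, are about the same. One further pair of barriers remains, and the barrier in electronic energy above the separated molecules at B3LYP-D3(BJ)/def2-SVP in the gas phase on the substituted carbon at carbon path, 3.0 kcal/mol, and that on the substituted carbon at nitrogen path, 3.6 kcal/mol, are about the same.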